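When `C=[N+]=[N-]` adds across the double bond of `CC(C)=COC(C)(C)C`, what separates the two possible orientations at their transition states?

The answer starts with the structures. In `[CH2:1]=[N+:2]=[N-:5]` the chain runs from the methylene end C1 through the central N2, which carries the formal positive charge, to the terminal N5, which carries the formal negative charge. In `CC(C)(C)O[CH:4]=[C:8](C)C` the double bond joins C4 and C8. C4 bears one hydrogen and the oxygen of the tert-butoxy group, while C8 bears two methyl groups.

Each end of the three-atom chain has to find one end of the double bond, and there are two ways to pair them. On the methyl-bearing carbon at carbon path, C1 meets C8 and N5 meets C4: `[CH2:1]=[N+:2]=[N-:5].CC(C)(C)O[CH:4]=[C:8](C)C>>CC(C)(C)O[C@H:4]1[N:5]=[N:2][CH2:1][C:8]1(C)C`. Here C1-C8 and N5-C4 form, and the product is `CC(C)(C)O[C@H]1N=NCC1(C)C`, with the oxygen-bearing carbon attached to nitrogen. On the methyl-bearing carbon at nitrogen path, the pairing is crossed: `[CH2:1]=[N+:2]=[N-:5].CC(C)(C)O[CH:4]=[C:8](C)C>>CC(C)(C)O[C@H:4]1[CH2:1][N:2]=[N:5][C:8]1(C)C`. Here C1-C4 and N5-C8 form, and the product is `CC(C)(C)O[C@H:4]1[CH2:1][N:2]=[N:5][C:8]1(C)C`, with the oxygen-bearing carbon attached to C1 and the dimethyl carbon attached to nitrogen. Each product holds a five-membered ring. C1-N2 and C8-C4 each drop to a single bond on both paths.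

From the structures alone, the forecaster reasoned that C1 was the nucleophilic end of the dipole and N5 its electrophilic end. It reasoned that the oxygen on C4 would push electron density onto C8. C4 would then be the electrophilic site of the alkene. The forecaster thought that the first path would let the adjacent oxygen stabilize positive charge developing at C4. It mistakenly judged the second path a double mismatch of the two ends, though by the polarities it had assigned, that path matches both ends and the first is the mismatched one. The forecaster expected that the methyl-bearing carbon at carbon path would have the lower barrier.

Unless something else is named, barriers are counted from the separated molecules and given in electronic energy, in the gas phase, at ωB97M-V/def2-TZVP//B3LYP-D3(BJ)/def2-SVP. On the two barriers: the blind forecast that the methyl-bearing carbon at carbon path would have the lower barrier does not hold: the barrier in electronic energy above the separated molecules at ωB97M-V/def2-TZVP//B3LYP-D3(BJ)/def2-SVP in the gas phase on the methyl-bearing carbon at carbon path, 21.6 kcal/mol, and that on the methyl-bearing carbon at nitrogen path, 20.9 kcal/mol, are about the same.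

Now the two transition states. For these structures, the bond orders are of Wiberg's kind, in the IAO basis, at B3LYP-D3(BJ)/def2-SVP. Each saddle point has two forming bonds to measure, one from C1 and one from N5. The first saddle point shows 2.21 Å for C1-C8 and 2.37 Å for N5-C4 at the transition state of the methyl-bearing carbon at carbon path. The second shows 2.22 Å for C1-C4 and 2.30 Å for N5-C8 at the transition state of the methyl-bearing carbon at nitrogen path.

How far have the two paths come at these points? The transition state is early in both paths, and the two paths are about the same in the mean share of their change in bond order that the two forming bonds have made and the synchronicity, all at the transition state. What differs is the pairing: C1 reaches C8 on one path and C4 on the other, and N5 reaches the remaining carbon.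

Setting the two saddle points side by side in energy, the barrier in electronic energy above the separated molecules at ωB97M-V/def2-TZVP//B3LYP-D3(BJ)/def2-SVP in the gas phase of the methyl-bearing carbon at nitrogen path and that of the methyl-bearing carbon at carbon path lie 0.7 kcal/mol apart, which counts as about the same. The methyl-bearing carbon at nitrogen path and the methyl-bearing carbon at carbon path lie too close to name a winner.

The two ring products give the next comparison: the reaction energy in electronic energy between the separate, relaxed molecules of the two sides at ωB97M-V/def2-TZVP//B3LYP-D3(BJ)/def2-SVP in the gas phase on the methyl-bearing carbon at carbon path, -38.1 kcal/mol, and that on the methyl-bearing carbon at nitrogen path, -37.6 kcal/mol, are about the same.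

A last check on the barriers comes from the method that supplied the geometries: the barrier in electronic energy above the separated molecules at B3LYP-D3(BJ)/def2-SVP in the gas phase on the methyl-bearing carbon at carbon path, 17.5 kcal/mol, and that on the methyl-bearing carbon at nitrogen path, 17.4 kcal/mol, are about the same.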